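Which bonds have to be made and broken, between which labelled atoms, in `[CH2:2]=[N+:6]=[N-:9].CO/[CH:5]=[CH:3]/[N+](=O)[O-]>>CO[C@H:5]1[CH2:2][N:6]=[N:9][C@@H:3]1[N+](=O)[O-]`?

As drawn, from left to right, this step is a 1,3-dipolar cycloaddition of a diazo compound to an alkene.

Two bonds are new on the product side: C2-C5 and N9-C3. Each of them joins an atom of one reactant to an atom of the other. C2-N6 drops to a single bond, and C5-C3 drops to a single bond. As drawn, no pair of labelled atoms loses its bond outright.

What are the two molecules on the reactant side? The first, `[CH2:2]=[N+:6]=[N-:9]`, is diazomethane: C2 is its methylene carbon, N6 the central nitrogen with a formal positive charge, and N9 the terminal nitrogen with a formal negative charge. The second, `CO/[CH:5]=[CH:3]/[N+](=O)[O-]`, is an alkene whose double bond is C5-C3.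

What sits at the reacting atoms? C2 carries two hydrogens. C5 carries a methoxy group and one hydrogen, C3 a nitro group and one hydrogen, and the two groups are drawn trans across the double bond.

What stands on the product side? One molecule, `CO[C@H:5]1[CH2:2][N:6]=[N:9][C@@H:3]1[N+](=O)[O-]`, with a ring of five atoms: C2, C5, C3, N9 and N6 in that sequence. N6 and N9 carry no formal charge here. C5 and C3 are both stereocentres, with the configurations given in the drawing.

The geometries, the harmonic frequencies and the energies all come from one level, B3LYP-D3(BJ)/def2-SVP in the gas phase; a reaction energy here is the product side's energy less the reactant side's, taken between the separate, relaxed molecules of the two sides; the class is one in which two molecules become one.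

This step has an electronic reaction energy of -24.0 kcal/mol; with zero-point energy it stands at -19.4 kcal/mol: a correction of +4.6 kcal/mol.

Zero-point energy is what vibrations hold even at absolute zero; one molecule made from two has more vibrations than the two had together.

Class aside, over 22,029 computed steps in which two molecules become one, none larger than 28 non-hydrogen atoms, the middle one of the corrections is +4.5 kcal/mol; four in five stay between +3.4 kcal/mol and +5.6 kcal/mol; for a step whose class is not counted, that gives: electronic reaction energy plus 4.5 kcal/mol, margin 1.1 kcal/mol. That margin comes from the classes counted, most of them cycloadditions, and holds less often outside them.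

For the 719 steps counted in this class alone the correction has a median of +4.9 kcal/mol and spans +4.1 kcal/mol to +5.6 kcal/mol in four cases of five; this step's own correction lies inside that range.

On a further step of the class the estimate of the reaction energy with zero-point energy is its electronic reaction energy plus 4.9 kcal/mol, give or take 0.8 kcal/mol, as far as that range reaches from the median; it is the correction's spread that the margin measures: how accurate the reaction energy is at this level is another matter.

Worked on this step, the rule by the count of molecules gives -19.5 kcal/mol; computed: -19.4 kcal/mol; 0.1 kcal/mol apart, inside the count's margin of 1.1 kcal/mol.

With the class's median instead, -24.0 kcal/mol plus 4.9 kcal/mol makes -19.1 kcal/mol, 0.3 kcal/mol away from the computed -19.4 kcal/mol, inside the class's margin of 0.8 kcal/mol; on this step the rule by the count of molecules is the closer of the two. On the same geometries the more reliable ωB97M-V/def2-TZVP gives this step an electronic reaction energy of -31.5 kcal/mol.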